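The bonds that have to be made, and those that give up bond order, carry their atom labels in the reaction as drawn: `CC(C)(C)[CH:9]=[N+:2]=[N-:1].COC(=O)[C:7]#[C:3]C(F)(F)F>>COC(=O)[C:7]1=[C:3](C(F)(F)F)[C@@H:9](C(C)(C)C)[N:2]=[N:1]1`. The step drawn here, read from left to right, is a 1,3-dipolar cycloaddition of a diazo compound to an alkyne.

The diazo compound is a chain of three atoms: C9, N2 and N1. C9 bears one hydrogen and a tert-butyl group and is drawn with a double bond to N2. N2 carries a formal positive charge and is doubly bonded to N1, which carries a formal negative charge and has no other neighbour. The alkyne has two carbons, C3 and C7, joined by a triple bond. C7 bears a methyl ester group, attached through its carbonyl carbon, and C3 bears a trifluoromethyl group. Neither alkyne carbon carries a hydrogen. The two ends of the three-atom chain meet the two alkyne carbons: C9 pairs with C3, the carbon with the trifluoromethyl group, and N1 pairs with C7, the carbon with the ester group. Two bonds form, C9-C3 and N1-C7. C9-N2 drops to a single bond, and C3-C7 drops to a double bond. N2-N1 is drawn as a double bond on both sides of the arrow. The new ring has five atoms, C7, C3, C9, N2 and N1, with no formal charge on any of them. C9 is now a stereocentre, drawn with one configuration, and bears hydrogen, the tert-butyl group, C3 and N2.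

The geometries come from B3LYP-D3(BJ)/def2-SVP; the barriers, electronic energies in the gas phase, count from the complex of the two partners. At B3LYP-D3(BJ)/def2-SVP the saddle point lies 1.4 kcal/mol below the separated molecules and above the complex to which they first bind, 10.2 kcal/mol below them: the barriers here count from that complex. The depth of the complex is no sharp number here: in a double-zeta basis close partners borrow each other's basis functions, and that lowers both the complex and the transition state by a few kcal/mol against the separated molecules. From B3LYP-D3(BJ)/def2-SVP to B3LYP-D3(BJ)/def2-TZVP this step's barrier goes from 8.8 kcal/mol to 8.8 kcal/mol: by 0.0 kcal/mol. Of its class 248 steps are computed alike: for them that move has a median of +0.8 kcal/mol, and eight of ten lie between -0.1 kcal/mol and +1.7 kcal/mol: this step lies inside that span. For a next step of this class computed alike: add the class's median to the barrier at B3LYP-D3(BJ)/def2-SVP and allow for 0.9 kcal/mol: in eight of ten or more of these steps the sum lay that near the barrier at B3LYP-D3(BJ)/def2-TZVP. For this step too the sum came within the allowance: 9.6 kcal/mol, 0.8 kcal/mol from its barrier at B3LYP-D3(BJ)/def2-TZVP; with nothing added the two barriers lie 0.0 kcal/mol apart; this step is one of the 248 steps counted.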